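`CC(=O)/[CH:4]=[N+:8](/C)[O-:7].CC(C)[C:3]#[C:9]C`

The ring to watch has five atoms at the saddle point, the reacting atoms C4, N8, O7, C9 and C3, in this reaction: `CC(=O)/[CH:4]=[N+:8](/C)[O-:7].CC(C)[C:3]#[C:9]C>>CC(=O)[C@H:4]1[N:8](C)[O:7][C:9](C)=[C:3]1C(C)C`. On the left, C4 carries an acetyl group and a hydrogen and is double-bonded to N8. N8 carries a methyl group and the positive charge, and O7 on N8 carries the negative charge. The partner is an alkyne with an isopropyl group on C3 and a methyl group on C9.

Two bonds form, C4-C3 and O7-C9. C4-N8 drops to a single bond. C3-C9 starts as a triple bond and ends as a double bond in the product, which holds a five-membered ring. The step drawn here, read from left to right, is a 1,3-dipolar cycloaddition of a nitrone to an alkyne. The saddle point is s-trans: the carbonyl group on C4 has its oxygen on the side of its bond to C4 away from the double bond C4-N8.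

That saddle point and the minima on both sides were optimised at B3LYP-D3(BJ)/def2-SVP, and every other level here is a single point on those geometries. How high is the barrier to this ring closure? How far does that number differ from level to level? And what happens to the reaction energy across the same levels?

For the energies, energies are given in electronic energy at B3LYP-D3(BJ)/def2-SVP in the gas phase and a barrier is counted from the separated molecules, unless something else is named.

Start with the shifts. For a change of basis set alone, with B3LYP-D3(BJ)/def2-SVP as the reference, B3LYP-D3(BJ)/def2-TZVP//B3LYP-D3(BJ)/def2-SVP gives a barrier, counted from the separated molecules, that is 4.9 kcal/mol higher, in electronic energy in the gas phase. Keeping the basis set of the reference and changing the functional, with B3LYP-D3(BJ)/def2-SVP as the reference, B3LYP/def2-SVP//B3LYP-D3(BJ)/def2-SVP gives a barrier, counted from the separated molecules, that is 10.5 kcal/mol higher, in electronic energy in the gas phase. The next level differs from the reference in both parts of its name: with B3LYP-D3(BJ)/def2-SVP as the reference, B3LYP/6-31G(d)//B3LYP-D3(BJ)/def2-SVP gives a barrier, counted from the separated molecules, that is 9.9 kcal/mol higher, in electronic energy in the gas phase. Now a third functional on the basis set of the reference: with B3LYP-D3(BJ)/def2-SVP as the reference, ωB97X-D/def2-SVP//B3LYP-D3(BJ)/def2-SVP gives a barrier, counted from the separated molecules, that is 2.6 kcal/mol higher, in electronic energy in the gas phase. The final level again differs in both parts of its name: with B3LYP-D3(BJ)/def2-SVP as the reference, ωB97X-D/6-311+G(d,p)//B3LYP-D3(BJ)/def2-SVP gives a barrier, counted from the separated molecules, that is 5.2 kcal/mol higher, in electronic energy in the gas phase.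

Now the barriers themselves, for this one saddle point and in the same order of levels. The reference stands at a 7.6 kcal/mol barrier in electronic energy above the separated molecules at B3LYP-D3(BJ)/def2-SVP in the gas phase. Next comes a 12.5 kcal/mol barrier in electronic energy above the separated molecules at B3LYP-D3(BJ)/def2-TZVP//B3LYP-D3(BJ)/def2-SVP in the gas phase. The calculation then gives an 18.1 kcal/mol barrier in electronic energy above the separated molecules at B3LYP/def2-SVP//B3LYP-D3(BJ)/def2-SVP in the gas phase. After that stands a 17.5 kcal/mol barrier in electronic energy above the separated molecules at B3LYP/6-31G(d)//B3LYP-D3(BJ)/def2-SVP in the gas phase. The third functional brings a 10.2 kcal/mol barrier in electronic energy above the separated molecules at ωB97X-D/def2-SVP//B3LYP-D3(BJ)/def2-SVP in the gas phase. The final entry is a 12.8 kcal/mol barrier in electronic energy above the separated molecules at ωB97X-D/6-311+G(d,p)//B3LYP-D3(BJ)/def2-SVP in the gas phase.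

The reaction energies run through the same levels, from the two separate molecules on the left to the product on the right. The reference stands at a -47.3 kcal/mol reaction energy in electronic energy between the separate, relaxed molecules of the two sides at B3LYP-D3(BJ)/def2-SVP in the gas phase. Next comes a -39.6 kcal/mol reaction energy in electronic energy between the separate, relaxed molecules of the two sides at B3LYP-D3(BJ)/def2-TZVP//B3LYP-D3(BJ)/def2-SVP in the gas phase. The calculation then gives a -36.7 kcal/mol reaction energy in electronic energy between the separate, relaxed molecules of the two sides at B3LYP/def2-SVP//B3LYP-D3(BJ)/def2-SVP in the gas phase. After that stands a -37.8 kcal/mol reaction energy in electronic energy between the separate, relaxed molecules of the two sides at B3LYP/6-31G(d)//B3LYP-D3(BJ)/def2-SVP in the gas phase. The third functional brings a -54.0 kcal/mol reaction energy in electronic energy between the separate, relaxed molecules of the two sides at ωB97X-D/def2-SVP//B3LYP-D3(BJ)/def2-SVP in the gas phase. The final entry is a -48.5 kcal/mol reaction energy in electronic energy between the separate, relaxed molecules of the two sides at ωB97X-D/6-311+G(d,p)//B3LYP-D3(BJ)/def2-SVP in the gas phase.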